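Seeing `COC(=O)[N-:8][N+:9](C)=[CH2:4].C1COC([C:1]#[CH:6])O1>>COC(=O)[N:8]1[N:9](C)[CH2:4][C:1](C2OCCO2)=[CH:6]1`, the forecaster thought at once of the ester group on N8, which should dampen that nitrogen as a reacting end. As drawn, from left to right, this step is a 1,3-dipolar cycloaddition of an azomethine imine to an alkyne. Partner A is `[CH2:4]=[N+:9](C)[N-:8]C(=O)OC`, which bears C4, N8 and N9, and partner B is `[CH:6]#[C:1]C1OCCO1`, which bears C1 and C6.

Read straight off the drawing, N9 carries a methyl group and a positive charge, N8 carries the negative charge and the ester group, and C4 is a methylene end joined to N9 by a double bond. On partner B, C1 bears the dioxolane ring and C6 is the terminal carbon of the triple bond. Two bonds form, C4-C1 and N8-C6, and a new ring closes. C4-N9 drops to a single bond, and C1-C6 goes from a triple to a double bond.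

The forecaster reasoned that C4 should be the readier end of partner A for making a carbon-carbon bond. It judged that the dioxolane ring would leave C1 the carbon better able to take up that bond. From this the forecaster concluded that C4-C1 should be the tighter of the two bonds at the transition state, and that N8-C6 should stay clearly longer because the ester-damped nitrogen would trail.

On the height of the climb, the forecaster assumed that both partners should be willing reactants. It argued that the ester would still add cost, in bending partner A and in gathering its charge. It reasoned that the dioxolane ring should add a cost of its own at C1. The forecaster concluded that these costs would fix the barrier above the complex of the two partners. It expected a strong release of energy on ring closure, with pi bonds traded for sigma bonds. It reasoned that both new bonds should still be long at the transition state, and that this point should lie at the centre of the path rather than late.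

Now the saddle point as the calculation has it. The optimised structure has C4-C1 measuring 2.32 Å at the transition state; the forecast of 2.15 Å for C4-C1 turned out 0.17 Å too short. For the nitrogen-carbon bond, the same structure has N8-C6 measuring 2.23 Å. The forecast of 2.45 Å for N8-C6 turned out 0.22 Å too long. The closed ring carries C4-C1 measuring 1.51 Å at the product end of the path and N8-C6 measuring 1.40 Å.

How far have the bonds come at the saddle point? The bond orders are of Wiberg's kind, in the IAO basis and the charges are IAO charges, at B3LYP-D3(BJ)/def2-SVP. The forming pair shows C4-C1 with a bond order of 0.26 at the transition state and N8-C6 with a bond order of 0.26. The two old bonds stand at C4-N9 with a bond order of 1.46 and C1-C6 with a bond order of 2.55. C4-C1 has made 25% of its change in bond order, and N8-C6 has made 23% of its change in bond order. At the transition state, C4-C1 and N8-C6 are about equally far along. The two forming bonds have made 24% of their change in bond order on average at the transition state. The blind forecast that the transition state would be central does not hold: this is an early transition state.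

A synthetic chemist also wants to know which partner feeds electrons to which, and the frontier orbitals come next. Partner A has the HOMO of partner A at -6.0 eV at B3LYP-D3(BJ)/def2-SVP and the LUMO of partner A at -1.6 eV at B3LYP-D3(BJ)/def2-SVP. Partner B has the HOMO of partner B at -7.3 eV at B3LYP-D3(BJ)/def2-SVP and the LUMO of partner B at 0.6 eV at B3LYP-D3(BJ)/def2-SVP. The gap from the HOMO of partner A to the LUMO of partner B at B3LYP-D3(BJ)/def2-SVP, 6.6 eV, is larger than the gap from the HOMO of partner B to the LUMO of partner A at B3LYP-D3(BJ)/def2-SVP, 5.7 eV.

The charges on the four reacting atoms can be followed from the start of the path to the saddle point. The nitrogen end of partner A runs from N8 with a charge of -0.38 e at the reactant end of the path to N8 with a charge of -0.30 e at the transition state. Its methylene end runs from C4 with a charge of -0.19 e at the reactant end of the path to C4 with a charge of -0.15 e at the transition state. On partner B, the substituted carbon runs from C1 with a charge of -0.10 e at the reactant end of the path to C1 with a charge of -0.13 e at the transition state. The terminal carbon runs from C6 with a charge of -0.18 e at the reactant end of the path to C6 with a charge of -0.15 e at the transition state. Counted over each whole molecule, partner A has given up 0.06 e of charge at the transition state, and partner B has taken up 0.06 e of charge at the transition state.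

That leaves the energies. From one end to the other, the path runs in one stage. The level is ωB97M-V/def2-TZVP//B3LYP-D3(BJ)/def2-SVP in the gas phase, the energies are given in electronic energy and a barrier is counted from the complex of the two partners, unless something else is named. For the whole step the calculation gives a -63.5 kcal/mol reaction energy at ωB97M-V/def2-TZVP//B3LYP-D3(BJ)/def2-SVP in the gas phase, in electronic energy, between the minima at the two ends of the path. The climb to the saddle point comes out as a 10.9 kcal/mol barrier at ωB97M-V/def2-TZVP//B3LYP-D3(BJ)/def2-SVP in the gas phase, in electronic energy, above the complex of the two partners. The blind forecast of 16.0 kcal/mol for the barrier in electronic energy above the complex of the two partners at ωB97M-V/def2-TZVP//B3LYP-D3(BJ)/def2-SVP in the gas phase turned out 5.1 kcal/mol too high.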